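Here is the step in front of me: `COC[S-:7].COC(OC)[S:8][S:3]C>>COC[S:7][S:3]C.COC(OC)[S-:8]`. Partner A is `COC[S-:7]`, which bears S7, and partner B is `COC(OC)[S:8][S:3]C`, which bears S3 and S8. I begin with the frontier orbitals of the two partners. Partner A has the HOMO of partner A at -5.1 eV at B3LYP-D3(BJ)/ma-def2-SVP (with p functions on hydrogen) and the LUMO of partner A at 0.5 eV at B3LYP-D3(BJ)/ma-def2-SVP (with p functions on hydrogen). Partner B has the HOMO of partner B at -6.6 eV at B3LYP-D3(BJ)/ma-def2-SVP (with p functions on hydrogen) and the LUMO of partner B at -1.0 eV at B3LYP-D3(BJ)/ma-def2-SVP (with p functions on hydrogen). That gives me two possible pairings, and I write down both. One pairing has a gap of 4.0 eV from the HOMO of partner A to the LUMO of partner B at B3LYP-D3(BJ)/ma-def2-SVP (with p functions on hydrogen). The other has a gap of 7.1 eV from the HOMO of partner B to the LUMO of partner A at B3LYP-D3(BJ)/ma-def2-SVP (with p functions on hydrogen).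

Now I name the step. As drawn, from left to right, this step is a thiol-disulfide exchange, in which a thiolate attacks one sulfur of a disulfide and the other sulfur leaves as a thiolate. This calculation treats one thiolate anion and one disulfide in a continuum model of the solvent, with no explicit solvent molecule and with no thiol or added base.

Next I read the structures. S7 bears the negative charge as drawn and sits on a methylene carbon with one methoxy group. S3 carries a methyl group. S8 sits on a carbon with two methoxy groups and one hydrogen. S7-S3 forms. S3-S8 breaks. S3 keeps its methyl group throughout, and S8 bears the negative charge on the product side.

Three questions are open now. Where does the charge go on the way to the transition state? How far has each bond come there? What does the step cost?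

I take the charge. Charges are IAO charges and bond orders are Wiberg bond orders in the IAO basis, at B3LYP-D3(BJ)/ma-def2-SVP (with p functions on hydrogen). The attacking sulfur starts as S7 with a charge of -0.89 e at the reactant end of the path and arrives as S7 with a charge of -0.46 e at the transition state. The leaving sulfur starts as S8 with a charge of -0.09 e at the reactant end of the path and arrives as S8 with a charge of -0.40 e at the transition state. For the whole molecules, partner A has given up 0.48 e of charge at the transition state.

Now the geometry of the saddle point. S7-S3 at the transition state, 2.54 Å, is longer than S3-S8, 2.44 Å. On to the bond orders: S7-S3 has made 45% of its change in bond order at the transition state, and S3-S8 has made 47% of its change in bond order. Where on the path am I? The transition state is central, with a synchronicity of 0.98 at the transition state.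

Next, the price of reaching that shape. Unless the sentence names something else, read every energy as electronic energy at B3LYP-D3(BJ)/def2-TZVP on geometries from B3LYP-D3(BJ)/ma-def2-SVP (with p functions on hydrogen) in a conductor-like polarizable continuum model of water and every barrier as measured from the complex of the two partners; the geometries were optimised in that medium too. For the bending of each partner, the electronic distortion energy of partner A at B3LYP-D3(BJ)/ma-def2-SVP (with p functions on hydrogen) in a conductor-like polarizable continuum model of water, 0.2 kcal/mol, is smaller than that of partner B, 16.9 kcal/mol. Once bent, the pair has an electronic interaction energy of -16.0 kcal/mol between the two distorted partners at the transition state at B3LYP-D3(BJ)/ma-def2-SVP (with p functions on hydrogen) in a conductor-like polarizable continuum model of water.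

How high is the climb? The calculation gives a barrier of 6.2 kcal/mol above the complex of the two partners, in electronic energy at B3LYP-D3(BJ)/def2-TZVP//B3LYP-D3(BJ)/ma-def2-SVP (with p functions on hydrogen) in a conductor-like polarizable continuum model of water.

Where does the step end? I finish with a -2.2 kcal/mol reaction energy between the minima at the two ends of the path, in electronic energy at B3LYP-D3(BJ)/def2-TZVP//B3LYP-D3(BJ)/ma-def2-SVP (with p functions on hydrogen) in a conductor-like polarizable continuum model of water.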